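`C/[N:2]=[N+:3](\C)[N-:5]c1ccccc1F.Br[C:9]#[CH:6]>>C[N:2]1[N:3](C)[N:5](c2ccccc2F)[CH:6]=[C:9]1Br`

`C/[N:2]=[N+:3](\C)[N-:5]c1ccccc1.Br[C:9]#[CH:6]>>C[N:2]1[N:3](C)[N:5](c2ccccc2)[CH:6]=[C:9]1Br`

The pair shown is made of two reactions of a single class: from left to right as drawn, a 1,3-dipolar cycloaddition of an azimine to an alkyne each time.

The single change between the two structures is one atom on the aryl ring: the 2-fluorophenyl member carries a fluorine where the phenyl member carries a hydrogen. On the left-hand side of each reaction stand two molecules. One is the azimine, a chain of three nitrogens, N2, N3 and N5. N2 bears a methyl group and is joined to N3 by a double bond; N3 bears the second methyl group and a formal positive charge; N5 bears the aryl ring and a formal negative charge. The other molecule is bromoacetylene, with bromine on C9, hydrogen on C6 and a triple bond between them. On the right-hand side stands one molecule, a ring of five atoms, N2, N3, N5, C6 and C9, with both formal charges gone. Two bonds are new there: N2-C9 and N5-C6. N2-N3 drops to a single bond, and C9-C6 is drawn as a double bond on the right-hand side. The aryl ring sits on N5, an atom whose bonds change, on both sides. The fluorine of the 2-fluorophenyl member stands on the ring carbon next to the one bonded to N5, further off from the changing bonds, on both sides too.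

A reaction energy is, for both members, the difference between the separate, relaxed molecules of the two sides, left-hand side subtracted from right-hand side; the reaction energies compared are electronic ones, from the single level B3LYP-D3(BJ)/def2-SVP; reactants and products keep their gas-phase structures, and the solvent model is applied to these in a single-point calculation; which member has the lower, that is the more negative, reaction energy is said only for differences above 1.0 kcal/mol.

Taken in the gas phase, the reaction energy is -61.8 kcal/mol in the 2-fluorophenyl member's case and -71.4 kcal/mol in the phenyl member's; the difference comes to 9.6 kcal/mol, and the lower value belongs to the phenyl member.

The 2-fluorophenyl member's reaction energy in a conductor-like polarizable continuum model of toluene amounts to -58.7 kcal/mol, the phenyl member's to -67.1 kcal/mol; the difference comes to 8.4 kcal/mol, and the lower value belongs to the phenyl member.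

The difference, the phenyl member's reaction energy less the 2-fluorophenyl member's, is what a formal exchange would cost or give: the phenyl member's reaction forwards together with the 2-fluorophenyl member's backwards.

Putting the conductor-like model of toluene in place of the gas phase shifts the 2-fluorophenyl member's reaction energy by +3.1 kcal/mol and the phenyl member's by +4.3 kcal/mol; the difference between the two changes by 1.2 kcal/mol, from -9.6 kcal/mol to -8.4 kcal/mol.

In this class, where 570 pairs of 377 reactions are counted, this change of medium shifts a reaction energy by 3.7 kcal/mol and the difference within a pair by 0.8 kcal/mol, median sizes; in eight pairs out of ten the difference changes by at most 1.7 kcal/mol; ranking is possible in the gas phase for 447 pairs: in the conductor-like model of toluene the ranking comes out the same in 423, opposite in none, too close to call in 24; this pair is part of that count.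

In the case of one more pair from this class, the difference in the gas phase serves as the estimate in the conductor-like model of toluene, to within 1.7 kcal/mol eight times out of ten; of the 447 ranked pairs the ranking survives in 423; for a single reaction energy the median shift is 3.7 kcal/mol, two times the difference's 0.8 kcal/mol or more; the 1.7 kcal/mol reflects how the differences scatter, not how accurate the continuum model is.

This pair's own difference changes by 1.2 kcal/mol between the two settings, within the rule's 1.7 kcal/mol; the phenyl member stays the lower member, in the gas phase and in the conductor-like model of toluene.

How often such an estimate holds was counted on some computed cases of the class; for further cases it may hold less often.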